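The six-membered lactone ring of `C[c:1]1[cH:9][cH:6]c(=O)o[cH:7]1` carries a methyl group on C1, and C1 is bonded to C7, which is in turn bonded to the ring oxygen. C6 stands at the other end of the diene, next to the carbonyl carbon, with C9 between it and C1. The alkyne `Br[C:8]#[CH:2]` has bromine on C8 and hydrogen on C2, and the alkyne `FC(F)(F)[C:8]#[CH:2]` has a trifluoromethyl group on C8 and hydrogen on C2. The reaction of the bromo member is drawn as `C[c:1]1[cH:9][cH:6]c(=O)o[cH:7]1.Br[C:8]#[CH:2]>>C[C:1]1=[CH:9][C@H:6]2C(=O)O[C@@H:7]1[CH:2]=[C:8]2Br`: C6-C8 and C7-C2 form in the same step, and a bridged bicyclic lactone results. In the product, C8 and C2 are joined by a double bond, and so are C9 and C1. The trifluoromethyl member is drawn alike, with its group in the place of bromine. The one change sits directly on C8, an atom that gains a bond, and the pyranone partner is the same in both members.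

From the structures one would expect strong inductive withdrawal by the trifluoromethyl group to lower the acceptor orbital of the alkyne and bring it into closer orbital match with the diene. Bromine should be the weaker activator, with its inductive withdrawal offset by donation from its lone pairs. The forecaster expected the trifluoromethyl member to have the lower barrier, and it guessed a definite gap between the two barriers. Barriers are counted from the separated molecules; unless something else is named they are given in electronic energy, in the gas phase, at ωB97M-V/def2-TZVP//B3LYP-D3(BJ)/def2-SVP. On the order of the two members, the blind forecast that the trifluoromethyl member would have the lower barrier holds: the barrier in electronic energy above the separated molecules at ωB97M-V/def2-TZVP//B3LYP-D3(BJ)/def2-SVP in the gas phase for the bromo member, 23.2 kcal/mol, is higher than that for the trifluoromethyl member, 19.7 kcal/mol. The blind forecast of 2.5 kcal/mol for the gap by which the trifluoromethyl member would lie below the other, both barriers taken in electronic energy above the separated molecules at ωB97M-V/def2-TZVP//B3LYP-D3(BJ)/def2-SVP in the gas phase, came out 1.0 kcal/mol too small, which counts as a hit.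

In the calculation, the barrier in electronic energy above the separated molecules at ωB97M-V/def2-TZVP//B3LYP-D3(BJ)/def2-SVP in the gas phase of the bromo member lies 3.5 kcal/mol above that of the trifluoromethyl member. The group stands on C8, and the bond to ask about next is C6-C8. C6-C8 at the transition state of the trifluoromethyl member, 2.29 Å, is shorter than that bond at the transition state of the bromo member, 2.36 Å. Each member also has its second forming bond, C7-C2. C6-C8 at the transition state of the trifluoromethyl member, 2.29 Å, is longer than C7-C2, 2.22 Å, while C7-C2 at the transition state of the bromo member, 2.19 Å, is shorter than C6-C8, 2.36 Å. For the electrons on the reacting atoms, bond orders are Wiberg bond orders in the IAO basis and charges are IAO charges, at B3LYP-D3(BJ)/def2-SVP. The transition state is early in both members. The two members are about the same in the C7-C2 distance, the charge on C6 and the charge on C7, all at the transition state. At the end of the step, the reaction energy in electronic energy between the separate, relaxed molecules of the two sides at ωB97M-V/def2-TZVP//B3LYP-D3(BJ)/def2-SVP in the gas phase for the trifluoromethyl member, -47.7 kcal/mol, and that for the bromo member, -46.7 kcal/mol, are about the same. For the geometry's own level, the barrier in electronic energy above the separated molecules at B3LYP-D3(BJ)/def2-SVP in the gas phase for the bromo member, 18.7 kcal/mol, is higher than that for the trifluoromethyl member, 15.5 kcal/mol. What differs is the charge on the two alkyne carbons. The charge on C8 at the transition state of the bromo member, -0.17 e, is more negative than that at the transition state of the trifluoromethyl member, -0.10 e, and the charge on C2 at the transition state of the trifluoromethyl member, -0.17 e, is more positive than that at the transition state of the bromo member, -0.23 e. Does the charge on C2 go along with the barrier here? In this pair the lower barrier in electronic energy above the separated molecules at ωB97M-V/def2-TZVP//B3LYP-D3(BJ)/def2-SVP in the gas phase goes with the less negative charge on C2 at the transition state.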